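`c1coc([C@@H:1]([O:9][CH:6]=[CH2:4])[CH:2]=[CH2:8])n1`

An oxazole ring, five atoms with one oxygen and one nitrogen, sits on C1 through the ring carbon between those two heteroatoms, and C1 is the one stereocentre of the ether. C1 also carries a hydrogen, the ether oxygen O9 and a vinyl group made of C2 and C8, with C8 as its methylene end. On its other side, O9 holds another vinyl group, made of C6 and C4, with C4 as the methylene end. Drawn out, the step is `c1coc([C@@H:1]([O:9][CH:6]=[CH2:4])[CH:2]=[CH2:8])n1>>c1coc(/[CH:1]=[CH:2]\[CH2:8][CH2:4][CH:6]=[O:9])n1`. The step drawn here, read from left to right, is a Claisen-type [3,3]-sigmatropic rearrangement of an allyl vinyl or allyl aryl ether, sulfide or amine.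

Six atoms take part: C1, C2, C8, C4, C6 and O9. The two methylene ends meet, and C4-C8 forms as the one new carbon-carbon bond. O9-C1 breaks, parting the carbon that bears the oxazole ring from the ether oxygen. C6-O9 rises to a double bond, and C4-C6 drops to a single bond. On the other arm, C1-C2 rises to a double bond, and C2-C8 drops to a single bond. At the saddle point the six reacting atoms form a ring with the shape of a boat. The five atoms of the oxazole ring take no part in these bond changes.

The product is an open chain on the oxazole ring. C6 now bears a doubly bonded oxygen and one hydrogen, an aldehyde end, and C4 and C8 are two linked methylene groups. C1 and C2 each hold one hydrogen in an alkene drawn cis, and C1 is no longer a stereocentre.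

Gas phase, electronic energies, barriers from the reactant at its lowest located minimum; the geometries come from B3LYP-D3(BJ)/def2-SVP. Between B3LYP-D3(BJ)/def2-SVP and B3LYP-D3(BJ)/def2-TZVP this step's barrier moves by -0.4 kcal/mol: from 24.1 kcal/mol to 23.7 kcal/mol. Its class, 2,091 steps computed alike, has a median of -1.3 kcal/mol for that change, with eight of ten from -2.2 kcal/mol to -0.1 kcal/mol: this step lies inside that span. In eight of ten or more of these steps the class's median, added to the barrier at B3LYP-D3(BJ)/def2-SVP, gave the barrier at B3LYP-D3(BJ)/def2-TZVP to within 1.2 kcal/mol: on a next step of the class computed alike allow for that much. For this step the sum is 22.8 kcal/mol and the barrier at B3LYP-D3(BJ)/def2-TZVP 23.7 kcal/mol: 0.9 kcal/mol apart, within the allowance. B3LYP-D3(BJ)/def2-TZVP puts this step's barrier too low: on the same geometries ωB97M-V/def2-TZVP gives 33.8 kcal/mol.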